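How high is the barrier of the step `C[N:6]1[C:7](=[O:2])[C:8](=O)[C:1](Cl)=[C:9]1c1ccc(Br)cc1>>C/[N:6]=[C:9](\c1ccc(Br)cc1)[C:1](Cl)=[C:8]=O.[C-:7]#[O+:2]`, and what does that number depend on? The reactant contains a five-membered ring. N6 carries a methyl group, and C9 carries the bromophenyl group. C7 is a carbonyl carbon bonded to N6, and its neighbour C8 is a second carbonyl carbon. C1, next to C8, bears the chlorine and is double-bonded to C9. Two bonds break, N6-C7 and C7-C8, and C7 departs with O2 as carbon monoxide. N6-C9 rises to a double bond, C1-C9 drops to a single bond, C8-C1 rises to a double bond and C7-O2 rises to a triple bond.

As drawn, from left to right, this step is a loss of carbon monoxide from a pyrrole-2,3-dione to an imidoylketene.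

The forecaster pictured both bonds to C7 breaking in one concerted event. The forecaster reasoned that the bond between the carbonyl carbons C7 and C8 would stretch easily. It expected the amide character of N6-C7 to raise the barrier. The forecaster thought that the aryl group on C9 would stabilise the forming imine. It reasoned that the stable carbon monoxide would not fully compensate for the less stable ketene and imine, so the step should end uphill in electronic energy.

Turning to the calculation, barriers are counted from the reactant at its lowest located minimum; unless something else is named they are given in electronic energy, in the gas phase, at ωB97M-V/def2-TZVP//B3LYP-D3(BJ)/def2-SVP. The saddle point stands at a barrier of 47.4 kcal/mol in electronic energy above the reactant at its lowest located minimum at ωB97M-V/def2-TZVP//B3LYP-D3(BJ)/def2-SVP in the gas phase. The blind forecast of 36.0 kcal/mol for the barrier in electronic energy above the reactant at its lowest located minimum at ωB97M-V/def2-TZVP//B3LYP-D3(BJ)/def2-SVP in the gas phase was 11.4 kcal/mol too low.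

Each kind of energy gives this saddle point its own number. Zero-point energy enters first, with a barrier of 43.8 kcal/mol in electronic energy with zero-point energy above the reactant at its lowest located minimum at ωB97M-V/def2-TZVP//B3LYP-D3(BJ)/def2-SVP in the gas phase. The enthalpy of activation is the difference in enthalpy between the saddle point and the reactant. For this quantity the calculation arrives at a barrier of 44.6 kcal/mol in enthalpy above the reactant at its lowest located minimum at ωB97M-V/def2-TZVP//B3LYP-D3(BJ)/def2-SVP in the gas phase. Free energy comes next, as a barrier of 42.2 kcal/mol in free energy (harmonic, 1 atm) above the reactant at its lowest located minimum at ωB97M-V/def2-TZVP//B3LYP-D3(BJ)/def2-SVP in the gas phase. The treatment of the low modes brings a barrier of 42.8 kcal/mol in free energy (low modes after Grimme, 1 atm) above the reactant at its lowest located minimum at ωB97M-V/def2-TZVP//B3LYP-D3(BJ)/def2-SVP in the gas phase. The other standard state comes with a barrier of 42.2 kcal/mol in free energy (harmonic, 1 M) above the reactant at its lowest located minimum at ωB97M-V/def2-TZVP//B3LYP-D3(BJ)/def2-SVP in the gas phase, beside a barrier of 42.8 kcal/mol in free energy (low modes after Grimme, 1 M) above the reactant at its lowest located minimum at ωB97M-V/def2-TZVP//B3LYP-D3(BJ)/def2-SVP in the gas phase.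

Where does the count start? The path has a starting point of its own, and from there the climb comes out as a barrier of 47.4 kcal/mol in electronic energy above the minimum at the reactant end of the path at ωB97M-V/def2-TZVP//B3LYP-D3(BJ)/def2-SVP in the gas phase.

The step leads to carbon monoxide and the imidoylketene. The path shows a 42.8 kcal/mol reaction energy in electronic energy between the minima at the two ends of the path at B3LYP-D3(BJ)/def2-SVP in the gas phase. It also has a 33.9 kcal/mol reaction energy in electronic energy between the minima at the two ends of the path at ωB97M-V/def2-TZVP//B3LYP-D3(BJ)/def2-SVP in the gas phase. The two sides show a 36.0 kcal/mol reaction energy in electronic energy between the separate, relaxed molecules of the two sides at ωB97M-V/def2-TZVP//B3LYP-D3(BJ)/def2-SVP in the gas phase. The blind forecast of 7.0 kcal/mol for the reaction energy in electronic energy between the separate, relaxed molecules of the two sides at ωB97M-V/def2-TZVP//B3LYP-D3(BJ)/def2-SVP in the gas phase was 29.0 kcal/mol too low.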